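The drawn structures come first: `CC(C)(C)O[C@:8](Oc1ccccc1)([N@H+:6](Cc1cc(Cl)cc(Cl)c1)C1CN(c2nc3nc(Cl)ccc3[nH]2)C1)[O-:3].c1cc[nH:1][c:5](c1)=[O:2]>>c1ccccc1O[C@@:8](OC(C)(C)C)([N:6](Cc1cc(Cl)cc(Cl)c1)C1CN(c2[nH]c3ccc(Cl)nc3n2)C1)[OH:3].c1cc[n:1][c:5](c1)[OH:2]`. In the substrate, C8 carries four groups: a tert-butoxy oxygen, a phenoxy oxygen, O3 with a formal negative charge, and N6. N6 bears a formal positive charge and holds H6, a dichlorobenzyl group and a carbon of an azetidine ring. In the pyridone, H1 sits on N1, and N1 is bonded to C5, which bears O2 as a carbonyl oxygen.

Which bonds have to change? H6 is bonded to N6 in the substrate and to O2 in the product. H1 is bonded to N1 in the pyridone and to O3 in the product. So O3-H1 forms, H6-O2 forms, N6-H6 breaks and N1-H1 breaks. O2-C5, drawn double in the pyridone, turns into a single bond. The formal charges on N6 and O3 are gone on the product side. What happens here is a proton relay through 2-pyridone that turns a zwitterionic tetrahedral adduct into the neutral form.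

Two hydrogens are in play, and each has two partners. Which of the two breaking bonds has stretched further at the saddle point? The bonds to be broken show N6-H6 measuring 1.05 Å in the path's first minimum and an N1-H1 distance of 1.04 Å in the path's first minimum. Against that, N6-H6 at the saddle, 1.35 Å, is longer than N1-H1, 1.10 Å.

Which of the two new bonds stands closer to its final length? The new bonds in their finished form show O3-H1 at 1.00 Å at the end of the path and an H6-O2 distance of 0.99 Å at the product end. Next to those, H6-O2 at the transition state, 1.17 Å, is shorter than O3-H1, 1.45 Å.

How far has each bond changed in electronic terms? On that question, bond orders are of Wiberg's kind, computed with GFN2-xTB. The breaking pair shows an N6-H6 bond order of 0.38 in the transition structure and an N1-H1 bond order of 0.68. The forming pair shows an O3-H1 bond order of 0.20 and an H6-O2 bond order of 0.49.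

What of the carbon-oxygen bonds at the two oxygens that take up a hydrogen? They stand at a C8-O3 bond order of 1.22 and an O2-C5 bond order of 1.31.

How high is the climb to this structure? For the energies, gas-phase electronic energy is meant, measured from the minimum at the start of the path, unless noted; at the reactant end the molecules lie together as a single complex. The neural network potential OrbMol v2 provided both geometries and energies. The calculation puts the step at a barrier of 6.7 kcal/mol. The path was traced from one starting conformer.

What separates the two sides in energy? This step carries a -0.6 kcal/mol reaction energy between the two end minima, where the products lie together as one complex. The potential approximates ωB97M-V/def2-TZVPD. A fit to DFT on like steps lowered the energy of the saddle point by three tenths of a kcal/mol.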